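Let us put the step on the board: `CC(C)O[C:3]1=[CH:5]CCC[C@@H:4]1[N:1]=[N+:8]=[N-:6]>>CC(C)O[C:3]1=[CH:4]CCC[C@H:5]1[N:6]=[N+:8]=[N-:1]`. The bond N1-C4 breaks and the new bond N6-C5 forms. In the same step, C4-C3 rises to a double bond and C3-C5 drops to a single bond. C3 carries the isopropoxy group on both sides of the arrow. N8 stays the middle atom of the azide chain, N1 is its attached end in the reactant and N6 its attached end in the product.

The step drawn here, read from left to right, is a [3,3]-sigmatropic shift of an allylic azide (Winstein rearrangement). The two sides of this step are mirror images of one molecule, which a drawing without stereo marks does not show: the step is degenerate.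

How high is the saddle point between these two ends? And when we say "the barrier" of this step, which kind of energy do we write down, and at which level?

We fix one convention: barriers are counted from the reactant at its lowest located minimum; unless something else is named they are given in electronic energy, in the gas phase, at ωB97M-V/def2-TZVP//B3LYP-D3(BJ)/def2-SVP. On that convention, the calculation finds a 30.1 kcal/mol barrier in electronic energy above the reactant at its lowest located minimum at ωB97M-V/def2-TZVP//B3LYP-D3(BJ)/def2-SVP in the gas phase.

Now we stay at this one saddle point and walk through the kinds of energy, starting from that bare electronic value. With the zero-point energy in, the board carries a 28.8 kcal/mol barrier in electronic energy with zero-point energy above the reactant at its lowest located minimum at ωB97M-V/def2-TZVP//B3LYP-D3(BJ)/def2-SVP in the gas phase. Enthalpy is the next entry, at a 28.5 kcal/mol barrier in enthalpy above the reactant at its lowest located minimum at ωB97M-V/def2-TZVP//B3LYP-D3(BJ)/def2-SVP in the gas phase. The free energy comes next, and with every vibration treated as harmonic we write a 29.8 kcal/mol barrier in free energy (harmonic, 1 atm) above the reactant at its lowest located minimum at ωB97M-V/def2-TZVP//B3LYP-D3(BJ)/def2-SVP in the gas phase. The treatment of low modes after Grimme gives each vibration an entropy that lies between that of a harmonic oscillator and that of a free rotor, the closer to the rotor the softer the vibration, while zero-point energy and enthalpy stay harmonic. That treatment brings us to a 29.3 kcal/mol barrier in free energy (low modes after Grimme, 1 atm) above the reactant at its lowest located minimum at ωB97M-V/def2-TZVP//B3LYP-D3(BJ)/def2-SVP in the gas phase. The standard state is the last entry of this walk. With harmonic modes it gives us a 29.8 kcal/mol barrier in free energy (harmonic, 1 M) above the reactant at its lowest located minimum at ωB97M-V/def2-TZVP//B3LYP-D3(BJ)/def2-SVP in the gas phase. With the low modes after Grimme we write a 29.3 kcal/mol barrier in free energy (low modes after Grimme, 1 M) above the reactant at its lowest located minimum at ωB97M-V/def2-TZVP//B3LYP-D3(BJ)/def2-SVP in the gas phase.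

Now we leave the geometries alone and ask what the level does to the same saddle point. Written side by side, the barrier in electronic energy above the reactant at its lowest located minimum in the gas phase, always with the saddle point and the minima on both sides as optimised at B3LYP-D3(BJ)/def2-SVP, comes to 27.1 kcal/mol at B3LYP-D3(BJ)/def2-SVP, 26.7 kcal/mol at B3LYP/6-31G(d), 30.5 kcal/mol at PBE0-D3(BJ)/def2-SVP, 31.1 kcal/mol at ωB97X-D/6-311+G(d,p) and 30.1 kcal/mol at ωB97M-V/def2-TZVP. We take the shifts one by one, each against the level of the geometry. Set against B3LYP-D3(BJ)/def2-SVP, B3LYP/6-31G(d)//B3LYP-D3(BJ)/def2-SVP moves the barrier, counted from the reactant at its lowest located minimum, by 0.4 kcal/mol, which counts as about the same, both in electronic energy in the gas phase. Set against B3LYP-D3(BJ)/def2-SVP, PBE0-D3(BJ)/def2-SVP//B3LYP-D3(BJ)/def2-SVP raises the barrier, counted from the reactant at its lowest located minimum, by 3.4 kcal/mol, both in electronic energy in the gas phase. Set against B3LYP-D3(BJ)/def2-SVP, ωB97X-D/6-311+G(d,p)//B3LYP-D3(BJ)/def2-SVP raises the barrier, counted from the reactant at its lowest located minimum, by 4.0 kcal/mol, both in electronic energy in the gas phase.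

Where does the step lead? We close with a reaction energy of -4.1 kcal/mol in electronic energy between the minima at the two ends of the path at ωB97M-V/def2-TZVP//B3LYP-D3(BJ)/def2-SVP in the gas phase. We also have a reaction energy of -4.6 kcal/mol in electronic energy between the minima at the two ends of the path at B3LYP-D3(BJ)/def2-SVP in the gas phase.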